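Consider `C[C:7]1=[C:4](N)[NH:11][CH2:6][CH2:2]O1>>C[C@:7]1(/[C:4](N)=[NH+:11]\[CH2-:6])O[CH2:2]1`, the first reaction, and `C1C[CH2:1][O:5][CH:9]=N1>>C(C[CH:1]=[O:5])N=[CH2:9]`, the second reaction. Between the contraction of a six-membered ring bearing an amino and a methyl group to a three-membered oxygen ring with a charged open arm, and the opening of an unsubstituted six-membered ring to an open-chain aldehyde and imine, which has the higher barrier, and does the gap between them change on the way from electronic energy to free energy?

The first reaction starts from a six-membered ring of four carbons, one nitrogen and one oxygen. Walking round it from the ring oxygen, one meets C7, C4, N11, C6 and C2, and C2 is bonded back to the oxygen. C7 carries a methyl group and C4 an amino group, and these two carbons share the one double bond of the ring. N11 bears one hydrogen, while C6 and C2 are two adjacent methylene carbons. Two carbons lie between the oxygen and the nitrogen on either path round the ring.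

In the product, the methylene carbon C2 has changed its carbon partner. C2-C6 breaks, and the ring of six is gone. C2-C7 forms in the same step, and a new ring of three atoms stands in its place: C7, C2 and the oxygen. C4-C7 drops to a single bond. C4 still holds its amino group, and its double bond now runs to N11, which keeps its hydrogen and carries a formal plus charge. C6 stays on N11 as a terminal methylene end with a formal minus charge. The two formal charges cancel, and the product is neutral overall, like the reactant. C7 ends with four different neighbours, the methyl carbon, the oxygen, C2 and C4, and the drawing fixes its configuration. The methyl and amino groups stand outside the listed changes, and every bond to hydrogen in the molecule stays in place. What is there at the end that was not there at the start is a three-membered ring and a pair of formal charges on neighbouring atoms.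

The second reaction also starts from a six-membered ring of four carbons, one nitrogen and one oxygen. Here O5 and the ring nitrogen are both bonded to one carbon, C9, which carries one hydrogen and the double bond to that nitrogen. The remaining stretch of the ring is a chain of three methylene carbons, and C1 is the one of them bonded to O5. H1 is one of the two hydrogens on C1. The ring bears no substituents at all.

The changes gather on the chain of C1, O5 and C9. C1-H1 breaks, and H1 ends on the far side of the oxygen: C9-H1 forms. O5-C9 breaks as well, and the ring opens. C1-O5 rises to a double bond. C1 now bears one hydrogen and a doubly bonded oxygen, an aldehyde end. C9 bears two hydrogens and stays doubly bonded to the nitrogen, a methylene end on an imine. Two methylene carbons link the aldehyde end to the imine nitrogen. The product has no ring and no formal charges.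

Laid beside each other, one or more of the bonds that form or break in the second reaction end at a hydrogen atom, in the first reaction none does; both start from one molecule and end as one; the two are paired because their electronic barriers lie within 5.0 kcal/mol, their heavy atoms within three, they share no molecule and are not of one class.

Read off the drawings, each reactant is a six-membered ring holding one oxygen, one nitrogen and one double bond. The double bond joins two carbons in the ring of the first reaction, and a carbon and a nitrogen in the ring of the second. One carbon alone separates oxygen and nitrogen on the short path round the ring of the second reaction. The reactant of the first reaction holds eight heavy atoms, that of the second six. In the first reaction both ring bonds to oxygen stay in place; in the second, one of them breaks and the other becomes a double bond. The first reaction ends with a ring of three, the second with none, and formal charges appear in the product of the first alone. Counting hydrogens, the reactant of the first reaction has ten: three on the methyl group, two on the amino group, one on N11 and four on the two methylene carbons. The reactant of the second reaction has seven: one on C9 and six on the three methylene carbons.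

All barriers here stand at ωB97M-V/def2-TZVP on geometries from B3LYP-D3(BJ)/def2-SVP in the gas phase; each barrier is counted from the minimum at the reactant end of the path. A frequency calculation at B3LYP-D3(BJ)/def2-SVP gives the zero-point and thermal terms; the temperature is 298.15 K.

For the first reaction, in kcal/mol: 90.1 in electronic energy, 86.6 with zero-point energy, 86.8 as an enthalpy, 86.6 as a free energy (harmonic, 1 atm), 86.6 as a free energy (low modes after Grimme, 1 M). The second reaction's barrier in kcal/mol: electronic energy 86.4; with zero-point energy 81.4; enthalpy 81.5; free energy (harmonic, 1 atm) 81.5; free energy (low modes after Grimme, 1 M) 81.5.

Each arrow links two isomers: every atom on the left stands again on the right.

From 1 atm to 1 M neither free-energy barrier moves: in each reaction one species becomes one saddle point. The low modes' treatment after Grimme moves the first reaction's barrier by 0.0 and the second's by 0.0 kcal/mol in the last step, apart from the standard state.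

In electronic energy the first reaction's barrier is the higher by 3.7 kcal/mol, in free energy (low modes after Grimme, 1 M) by 5.1 kcal/mol: the gap has grown by 1.4 kcal/mol. Zero-point energy changes the first reaction's barrier less the second's by +1.5, the step to enthalpy by +0.1, the step to free energy by -0.2 and the last step by 0.0 kcal/mol: +1.4 kcal/mol in all, from +3.7 kcal/mol in electronic energy to +5.1 kcal/mol in free energy (low modes after Grimme, 1 M); a plus raises the first reaction's barrier against the second's. The largest of the four parts is that of zero-point energy; that step leads in 74 of every 100 pairs of this kind (a hydrogen at the changing bonds in one reaction alone; both from one molecule to one) drawn as this one is, computed alike, in which one step leads at all. Adding zero-point energy moves the second reaction's barrier by -5.0 and the first reaction's by -3.5 kcal/mol: the second reaction's step is the lower by 1.5 kcal/mol.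

The bond C1-H1 sits on the ring carbon bonded to O5 in the second reaction as drawn.

The first reaction has ten modes above 2,500 cm-1 in the reactant and ten at the saddle point; the second has seven and six; in both the first count equals the number of bonds to hydrogen atoms; in the second reaction one bond to hydrogen breaks, C1-H1, and one such mode is missing at the saddle point; in the first reaction none breaks and none is missing.

Split between those stretches and everything else, the first reaction's zero-point step has +0.9 from the modes above 2,500 cm-1 and -4.4 kcal/mol from all other modes together, the second's -4.3 and -0.7 kcal/mol: the part of the modes above 2,500 cm-1 is the lower in the second reaction, by 5.2 kcal/mol.

In the pair drawn at the start, the hydrogen that moves belongs to the second reaction, and as in 79 of 100 pairs of this kind, the reaction with a hydrogen among the atoms whose bonds form or break has the lower zero-point step; this share is counted over all pairs of the kind, and asks only which zero-point step is the lower.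

In the second reaction one stretch of a bond to hydrogen, a mode above 2,500 cm-1, is there in the reactant and not at the saddle point: that of the bond that breaks; its zero-point energy comes off the barrier; of the 5.2 kcal/mol that the modes above 2,500 cm-1 put between the two zero-point steps, all other modes together take back 3.7 kcal/mol.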